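Look at this reaction with me: `O=[N+]([O-])/[CH:1]=[CH:5]/[O:8][CH2:7][CH:6]=[CH2:4]>>O=[N+]([O-])[C@H:1]([CH2:4][CH:6]=[CH2:7])[CH:5]=[O:8]`. Begin on the left and read along the chain. What sits on C1? A nitro group and one hydrogen, and C1 carries a double bond to C5. What sits on C5? One hydrogen and the ether oxygen O8. Go on past O8 and you reach C7, a methylene carbon, joined to C6, and C6 carries a double bond to the methylene end C4. So the one oxygen holds a vinyl unit and an allyl unit, and the nitro group stands on the vinyl carbon that has no bond to oxygen.

Now count the atoms from C1 to C4: C1, C5, O8, C7, C6, C4. You have six atoms in a row, with a double bond at each end and the single bond O8-C7 in the middle.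

What does the right-hand structure ask of that row? C1-C4 forms, joining its two ends, and O8-C7 breaks. C5-O8 rises to a double bond and C1-C5 drops to a single bond, which gives the aldehyde group of the product. C7-C6 rises to a double bond and C6-C4 drops to a single bond, so the allyl unit now hangs from C1 by its other end. The nitro group stays on C1, and C1 also keeps its hydrogen, which makes it a stereocentre in the product as drawn. And the shape of the saddle point? There the reacting atoms form a ring of six atoms, a boat.

No structure was relaxed in a solvent: each number there rests on single points at the gas-phase geometries and is set against the gas phase; energies are electronic, at B3LYP-D3(BJ)/def2-SVP, the barrier counted from the minimum at the reactant end of the path; 0.5 kcal/mol or less counts as about the same. For this step the calculation gives a barrier of 31.1 kcal/mol in the gas phase. With the conductor-like model, acetonitrile lowers the barrier by 1.6 kcal/mol; toluene lowers it by 0.9 kcal/mol. With SMD, acetonitrile lowers the barrier by 1.7 kcal/mol; toluene lowers it by 0.9 kcal/mol. Which of the two continuum models is used, the conductor-like one or SMD, moves the barrier by no more than 0.5 kcal/mol for either solvent. The charges are IAO charges. The labelled atoms are, as drawn, the five carbons C1, C5, C7, C6 and C4 and the oxygen O8, and at them C1-C4 forms, O8-C7 breaks, C5-O8 and C7-C6 rise to double bonds, and C1-C5 and C6-C4 drop to single bonds. The labelled atoms bear 0.12 e more charge, whatever its sign, at the transition state than at the reactant end of the path. Of every 100 steps computed alike whose labelled atoms bear over 0.10 e more charge, signs aside, at the transition state, acetonitrile in the conductor-like model lowers the barrier in 64, leaves it about the same in 20 and raises it in 16: this step is one of the 64 with the lower barrier; in SMD acetonitrile lowers this step's barrier.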